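A: Here is the step: `C=C(O[Si](C)(C)C)/[CH:5]=[CH:7]\[CH:1]=[CH:6]/[CH3:9]>>C=C(O[Si](C)(C)C)[CH2:5]/[CH:7]=[CH:1]\[CH:6]=[CH2:9]`. The forecaster pictured H9 bridging C9 and C5 in a cyclic transition state.

B: What do the structures themselves demand?

A: H9-C9 breaks and H9-C5 forms. Along the chain, C9-C6 rises to a double bond, C1-C7 rises to a double bond, C6-C1 drops to a single bond, and C7-C5 drops to a single bond.

B: And the class of the step?

A: The step drawn here, read from left to right, is a [1,5]-sigmatropic hydrogen shift.

B: What stands on C5?

A: C5 carries a vinyl group, and the inner carbon of that group bears an oxygen with a trimethylsilyl group on it. In the reactant that vinyl double bond is joined directly to the chain of double bonds. In the product C5 carries two hydrogens and separates the vinyl double bond from the remaining diene.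

B: What did the forecaster make of that?

A: The forecaster reasoned that the reactant would enjoy extended conjugation and that the product would give it up. It expected the product to lie above the reactant. The forecaster assumed that the oxygen would only weakly perturb the barrier from a place at the far end of the vinyl group, but that placement is mistaken, as the oxygen sits on the inner carbon.

B: And the height of the barrier?

A: The forecaster reasoned that the lost conjugation should nudge the barrier upward.

B: What about the two partial bonds to H9?

A: Both should be clearly stretched at the transition state, with the forming H9-C5 expected to be a little shorter than the breaking H9-C9.

B: Would that make the transition state lopsided?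

A: The forecaster judged the transition state central overall.

B: Now the energies. Where do the two ends of the step stand?

A: Energies are given in electronic energy at ωB97M-V/def2-TZVP//B3LYP-D3(BJ)/def2-SVP in the gas phase, unless something else is named, and a barrier is counted from the reactant at its lowest located minimum. For the step as drawn, the calculation gives a reaction energy of 1.6 kcal/mol in electronic energy between the separate, relaxed molecules of the two sides at ωB97M-V/def2-TZVP//B3LYP-D3(BJ)/def2-SVP in the gas phase.

B: How high is the barrier?

A: The saddle point stands at a 40.7 kcal/mol barrier in electronic energy above the reactant at its lowest located minimum at ωB97M-V/def2-TZVP//B3LYP-D3(BJ)/def2-SVP in the gas phase. The blind forecast of 37.0 kcal/mol for the barrier in electronic energy above the reactant at its lowest located minimum at ωB97M-V/def2-TZVP//B3LYP-D3(BJ)/def2-SVP in the gas phase came out 3.7 kcal/mol too low.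

B: Is that structure a true saddle point?

A: The optimised structure has a single imaginary frequency of 1518i cm-1.

B: Take the bond that breaks.

A: The path opens with H9-C9 measuring 1.10 Å at the reactant end of the path, and the saddle point has H9-C9 measuring 1.43 Å at the transition state. The forecast of 1.46 Å for H9-C9 came out 0.03 Å too long, which counts as a hit.

B: And the bond that forms?

A: The path closes with H9-C5 measuring 1.10 Å at the product end of the path, and the saddle point has H9-C5 measuring 1.46 Å at the transition state. The forecast of 1.40 Å for H9-C5 came out 0.06 Å too short, which counts as a hit.

B: Set the two side by side.

A: H9-C5 at the transition state, 1.46 Å, and H9-C9, 1.43 Å, are about the same. In the imaginary mode, H9-C5 makes up 50% of the stretching of the two forming and breaking bonds in the imaginary mode, and H9-C9 makes up 50% of the stretching of the two forming and breaking bonds in the imaginary mode.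

B: What about the electrons in the chain?

A: The bond orders are of Wiberg's kind, in the IAO basis and the charges are IAO charges, at B3LYP-D3(BJ)/def2-SVP. The saddle point has a C9-C6 bond order of 1.42 at the transition state and a C1-C7 bond order of 1.51. Across the other two chain bonds it has a C6-C1 bond order of 1.41 and a C7-C5 bond order of 1.31.

B: And the charges on the moving hydrogen and the receiving carbon?

A: The calculation has H9 with a charge of 0.14 e at the reactant end of the path and H9 with a charge of 0.14 e at the transition state. The receiving end shows C5 with a charge of -0.15 e at the reactant end of the path and C5 with a charge of -0.22 e at the transition state.

B: How far have the bonds to H9 come at the saddle point?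

A: The optimised structure has an H9-C5 bond order of 0.43 and an H9-C9 bond order of 0.47. H9-C5 stands at 47% of its change in bond order, and H9-C9 stands at 51% of its change in bond order. The two forming and breaking bonds have made 49% of their change in bond order on average, with a synchronicity of 0.95 at the transition state for the pair. The blind forecast that the transition state would be central holds: the saddle point is central.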